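The reactant `CS/[CH:3]=[CH:9]/[CH2:7][O:6][CH:1]=[CH2:5]` is an open chain. The ether oxygen O6 carries a vinyl group on one side, made of C1 and the terminal methylene C5, and on the other side the methylene C7. C7 is joined to C9, and C9 is doubly bonded to C3. A methylthio group sits on C3, so the sulfur stands directly on one of the reacting carbons. In the product `CS[C@@H:3]([CH2:5][CH:1]=[O:6])[CH:9]=[CH2:7]` the same C3 has four different neighbours, among them the sulfur and the carbon C5, and O6 is the oxygen of an aldehyde.

The drawn structures fix what must happen. C5-C3 forms. O6-C7 breaks. C1-O6 rises to a double bond, and so does C7-C9. C5-C1 drops to a single bond, as does C9-C3. The reacting atoms form a ring of six atoms at the transition state, and its shape is a boat.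

From the structures one would expect a shift through a single cyclic transition state, with no intermediate on the way. The forecaster reasoned that a sulfur lone pair next to the allyl terminus should support whatever partial positive or radical character builds there as the carbon-oxygen bond stretches. It reasoned that the oxygen, by building a strong carbonyl group, would likewise encourage the rupture to come before the new carbon-carbon bond. The forecaster judged the broken and the formed bond to be of comparable strength, so the transition state was expected roughly midway. For the barrier the forecaster thought of the parent ether in a chair, expected the boat to cost extra, and expected the sulfur group to take a little of that back.

Two conventions come before the path is followed. For the energies, barriers are counted from the minimum at the reactant end of the path; unless something else is named they are given in electronic energy, in the gas phase, at B3LYP-D3(BJ)/def2-SVP. For the bonds, charges are IAO charges and bond orders are Wiberg bond orders in the IAO basis.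

What to look at near the reactant end is the pair of bonds that close and open the ring: at 24% of the stretch of the path in which the bonds change the electronic energy at B3LYP-D3(BJ)/def2-SVP in the gas phase is 26.9 kcal/mol above the minimum at the reactant end of the path, with C5-C3 at 2.64 Å (bond order 0.11), O6-C7 at 1.84 Å (0.58). On the number of stages, the blind forecast that the path would run in one stage holds: along the path the bonds change in one stage. Where does the top of the path lie? The transition state lies at 42% of the stretch of the path in which the bonds change. The blind forecast that the transition state would be central holds: judged by how far the bond changes have come, the transition state is central. At that top the climb comes out as a barrier of 30.8 kcal/mol in electronic energy above the minimum at the reactant end of the path at B3LYP-D3(BJ)/def2-SVP in the gas phase. On the same geometry the second method yields a barrier of 37.6 kcal/mol in electronic energy above the minimum at the reactant end of the path at ωB97M-V/def2-TZVP//B3LYP-D3(BJ)/def2-SVP in the gas phase. As for the height, the blind forecast of 31.0 kcal/mol for the barrier in electronic energy above the minimum at the reactant end of the path at B3LYP-D3(BJ)/def2-SVP in the gas phase lies 0.2 kcal/mol over the calculated value and counts as a hit.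

Which of the two bonds has come further at the saddle point? O6-C7 is further along than C5-C3 at the transition state. Now the sequence over the whole stretch. The blind forecast that O6-C7 would change before C5-C3 along the path holds: along the path O6-C7 changes before C5-C3. The marks of the two bonds can be set side by side: O6-C7 reaches half of its change at 31% of the stretch of the path in which the bonds change, and C5-C3 reaches half of its change at 60% of that stretch.

What remains is the product end, where the same two distances are read once more: at 100% of the stretch of the path in which the bonds change the electronic energy at B3LYP-D3(BJ)/def2-SVP in the gas phase is 4.2 kcal/mol above the minimum at the reactant end of the path, with C5-C3 at 1.66 Å (bond order 0.91), O6-C7 at 2.56 Å (0.02).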